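Which bonds have to be made and broken in `C[C@@:6]1(c2cccc(C#N)c2)[CH2:9][C:1](=O)[O:5]1>>C[C:6](c1cccc(C#N)c1)=[O:5].O=[C:1]=[CH2:9]`? C9-C6 breaks, O5-C1 breaks, C9-C1 rises to a double bond and C6-O5 rises to a double bond. The step drawn here, read from left to right, is a [2+2] cycloreversion of a beta-lactone to a ketene and a carbonyl compound.

What are you looking at on the left? One molecule, `C[C@@:6]1(c2cccc(C#N)c2)[CH2:9][C:1](=O)[O:5]1`, with a four-membered ring made of C6, C9, C1 and O5. Walk round that ring with me. C1 is the carbonyl carbon of the lactone: it bears a double-bonded oxygen outside the ring and is tied to O5 and to C9. C9 is a methylene carbon, with two hydrogens, linking C1 to C6. O5 is the ring oxygen, linking C1 to C6 on the other side. C6 has four different neighbours: a methyl group, an aryl group, O5 and C9, and it is drawn as a stereocentre. The aryl group is a benzene ring with a cyano group meta to C6. Does the cyano group take part? None of its bonds is among the four that change, and the same goes for the methyl group and the benzene ring.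

What do you have on the right? Two separate molecules, and the ring is gone. In the ketone `C[C:6](=[O:5])c1cccc(C#N)c1`, O5 is now the carbonyl oxygen on C6, which keeps its methyl and aryl groups. In the ketene `[CH2:9]=[C:1]=O`, C9 keeps its two hydrogens and C1 keeps its oxygen. How many bonds form between atoms that were apart? None.

Barriers from the reactant at its lowest located minimum, in electronic energy, in the gas phase, on geometries optimised at B3LYP-D3(BJ)/def2-SVP. The barrier of this step: 47.8 kcal/mol at B3LYP-D3(BJ)/def2-SVP; 54.4 kcal/mol at ωB97M-V/def2-TZVP; the move, +6.6 kcal/mol. In its class, 161 steps computed alike, the same change comes to +5.4 kcal/mol in the median and to between +3.5 kcal/mol and +7.9 kcal/mol in eight of ten: this step lies inside that span. What to allow for on a next step of this class computed alike: 2.5 kcal/mol around the barrier at B3LYP-D3(BJ)/def2-SVP with the class's median added, as in eight of ten or more of these steps. For this step too the sum came within the allowance: 53.2 kcal/mol, 1.2 kcal/mol from its barrier at ωB97M-V/def2-TZVP.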